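A phenyl ring with chlorine on both carbons beside its point of attachment sits at the moving bond in `c1c(Cl)c(N/N=[CH:1]/[c:8]2ccc[cH:6][c:2]2-[c:3]2[c:9]([Cl:7])ccc[c:4]2Cl)c(cn1)Cl`, compound P, and the same ring sits there in `C1N(c2ccc(C(O)=O)nc2)CCC2(C1)[CH2:14][C:10](=C2)[c:12]1c(o[n:15][c:16]1-[c:11]1[c:13](Cl)ccc[c:18]1[Cl:17])C1CC1`, compound Q. In each the step is the passage of two joined aromatic rings through one plane. That shared ring presents a chlorine on either flank of the axis in both molecules, and the difference at the moving part lies across the bond. In compound P the partner is a benzene ring, attached through C2; in compound Q it is an isoxazole ring, attached through C16, the ring carbon bonded to the ring nitrogen N15. The origin of energies and coordinates is OrbMol v2 (a neural network potential). Of the four atoms beside the axis of compound P, C6 bears a hydrogen, C8 bears an alkene or imine carbon, C9 bears a chlorine and C4 bears a chlorine. Of the four atoms beside the axis of compound Q, N15 is bare, C12 bears an alkene or imine carbon, C18 bears a chlorine and C13 bears a chlorine. The substituent at C8 is a hydrazone carbon, C1, which carries H1 and leads through a pair of bonded nitrogens to a dichloropyridine ring. The substituent at C12 is C10 of a cyclobutene ring, whose adjacent methylene carbon bears H14; that ring shares a spiro carbon with a piperidine ring, and the piperidine nitrogen holds a pyridine ring with a carboxylic acid. The isoxazole also carries a cyclopropyl group. These molecules differ in more than the groups next to the axis. In the flat form of compound P C8 lines up with C9, and C6 with C4. At the top, where C8 of compound P meets C9, H1···Cl7 is down to 2.58 Å. Going through the plane brings C12 of compound Q past C18 and N15 past C13. Where C12 of compound Q passes C18, H14···Cl17 closes to 2.80 Å at the top. Each of these contacts joins a hydrogen of the substituent to a chlorine of the shared ring. At the top the twist about C2-C3 of compound P comes to 12°; it is about 90° at the outset and about 80° at the finish. A turn about C1-C8 of compound P comes with the motion. At the outset the twist about C16-C11 of compound Q is about 90°, at the top 3°, at the finish about 85°. The group joined through C10-C12 of compound Q turns as well. Each of these secondary bonds links the aromatic partner to its substituent. Every bond persists along each path, and start and end are drawn alike. Barriers start from the starting minimum, as gas-phase electronic energy. The paths crest at a saddle point 38.0 kcal/mol above the start for compound P and at a saddle point 21.8 kcal/mol above the start for compound Q. A single starting conformer stands behind each barrier. End minus start of compound P comes to 0.1 kcal/mol, and the two count as level. The potential imitates ωB97M-V with def2-TZVPD. The end minus the start of compound Q is 0.0 kcal/mol, too little to call one the lower. Each molecule has one located saddle point here, and others may exist. The comparison sets the benzene partner of the first molecule against the isoxazole partner of the second, with the dichlorophenyl ring common to both. Compound Q passes over a barrier 16.2 kcal/mol lower than that of compound P.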